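In `CC(=O)[C:8]#[N+:2][S-:9].C[CH:4]=[O:5]>>CC(=O)[C:8]1=[N:2][S:9][O:5][C@H:4]1C`, an acetyl group sits on C8, the carbon end of the nitrile sulfide, while a methyl group and a hydrogen sit on C4, the carbonyl carbon of acetaldehyde.

As drawn, from left to right, this step is a 1,3-dipolar cycloaddition of a nitrile sulfide to a carbonyl group. This way round is one of two ways in which these two partners could add; calculation alone does not settle which way such partners take in an experiment.

In `CC(=O)[C:8]#[N+:2][S-:9]`, C8 is triply bonded to N2, which carries the formal positive charge, and N2 is bonded to S9, a terminal sulfur with the formal negative charge. In `C[CH:4]=[O:5]`, C4 is double-bonded to O5. Two bonds form: C8-C4 joins the two carbons, and S9-O5 joins the sulfur to the carbonyl oxygen. C4-O5 drops to a single bond, and C8-N2 is drawn as a double bond in `CC(=O)[C:8]1=[N:2][S:9][O:5][C@H:4]1C`. This product carries no formal charges; its five-membered ring runs through C8, N2, S9, O5 and C4, and C4 is drawn as a stereocentre.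

No structure was relaxed in a solvent model: each such model acts on the gas-phase geometries as they are; a barrier is counted from the separated molecules; all barriers rest on electronic energies from B3LYP-D3(BJ)/def2-SVP. For this step a barrier of 11.2 kcal/mol in the gas phase stands beside one of 13.6 kcal/mol in a conductor-like polarizable continuum model of acetonitrile, a shift of +2.4 kcal/mol with the change of medium. With 49 steps of this class counted, a median shift of +3.8 kcal/mol is found, and a span of +2.1 kcal/mol to +5.4 kcal/mol for eight of ten; this step does not belong to those counted and lies within that span; most steps with a note of their own were left out of such counts, and so was this one. For a further step that belongs to this class, to get the barrier in the conductor-like model of acetonitrile, add 3.8 kcal/mol to the one in the gas phase, the margin being 1.7 kcal/mol, the farthest that the span runs from its median; the margin is on the shift alone, not on how true the continuum model is. Carried out on this step, the rule gives 11.2 kcal/mol plus 3.8 kcal/mol, that is 15.0 kcal/mol, beside 13.6 kcal/mol computed in the conductor-like model of acetonitrile; the gap, 1.4 kcal/mol, lies inside the margin; without the 3.8 kcal/mol of the rule the gap is 2.4 kcal/mol.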